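Which bonds have to go, and which only change, in `Clc1ccccc1[C:4]1=[CH:2][CH2:1][N:5]=[N:6][CH2:3]1>>Clc1ccccc1[C:4]([CH:2]=[CH2:1])=[CH2:3].[N:5]#[N:6]`? Reading the labels, C1-N5 and C3-N6 break, and no bond forms between atoms that were unconnected. C1-C2 rises to a double bond, C4-C3 rises to a double bond, N6-N5 rises to a triple bond, and C2-C4 drops to a single bond. The chlorophenyl group stands on C4. The drawn ring has six members, and both of its nitrogen atoms leave it as one molecule.

The step drawn here, read from left to right, is a retro-Diels-Alder loss of dinitrogen from a 3,6-dihydropyridazine to a diene.

What has to be known before anyone quotes a barrier for this? How high does the saddle point stand, in which kind of energy, and measured from which minimum? A bare figure answers none of these questions.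

Barriers are counted from the reactant at its lowest located minimum; unless something else is named they are given in electronic energy, in the gas phase, at ωB97M-V/def2-TZVP//B3LYP-D3(BJ)/def2-SVP. On that footing the saddle point stands at a barrier of 14.0 kcal/mol in electronic energy above the reactant at its lowest located minimum at ωB97M-V/def2-TZVP//B3LYP-D3(BJ)/def2-SVP in the gas phase.

What happens to that figure once the zero-point vibrations are counted? The step then carries a barrier of 12.1 kcal/mol in electronic energy with zero-point energy above the reactant at its lowest located minimum at ωB97M-V/def2-TZVP//B3LYP-D3(BJ)/def2-SVP in the gas phase. And with the thermal terms of the enthalpy? The same saddle point shows a barrier of 12.3 kcal/mol in enthalpy above the reactant at its lowest located minimum at ωB97M-V/def2-TZVP//B3LYP-D3(BJ)/def2-SVP in the gas phase.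

For this loss of dinitrogen the calculation has a barrier of 12.0 kcal/mol in free energy (harmonic, 1 atm) above the reactant at its lowest located minimum at ωB97M-V/def2-TZVP//B3LYP-D3(BJ)/def2-SVP in the gas phase. The free energy of activation is the free-energy difference between a saddle point and the reactant state from which it is reached, and it is the quantity that enters a rate. Does the handling of the softest vibrations matter? The step now carries a barrier of 12.1 kcal/mol in free energy (low modes after Grimme, 1 atm) above the reactant at its lowest located minimum at ωB97M-V/def2-TZVP//B3LYP-D3(BJ)/def2-SVP in the gas phase. And what if the standard state is changed? The saddle point then stands at a barrier of 12.0 kcal/mol in free energy (harmonic, 1 M) above the reactant at its lowest located minimum at ωB97M-V/def2-TZVP//B3LYP-D3(BJ)/def2-SVP in the gas phase. Its counterpart for the softest vibrations is a barrier of 12.1 kcal/mol in free energy (low modes after Grimme, 1 M) above the reactant at its lowest located minimum at ωB97M-V/def2-TZVP//B3LYP-D3(BJ)/def2-SVP in the gas phase.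

One question remains on the starting point. Is the lowest minimum of the reactant also the structure that the path reaches on its reactant side? The path has a minimum of its own at that end. There the calculation finds a barrier of 12.8 kcal/mol in electronic energy above the minimum at the reactant end of the path at ωB97M-V/def2-TZVP//B3LYP-D3(BJ)/def2-SVP in the gas phase.

Where does the step lead? It ends in the diene `C=CC(=C)c1ccccc1Cl` and dinitrogen `N#N`. The geometry calculation has a reaction energy in electronic energy between the minima at the two ends of the path at B3LYP-D3(BJ)/def2-SVP in the gas phase that comes to -30.4 kcal/mol. The final figure for the step is a reaction energy in electronic energy between the minima at the two ends of the path at ωB97M-V/def2-TZVP//B3LYP-D3(BJ)/def2-SVP in the gas phase that comes to -35.3 kcal/mol.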